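At the reactant end of the path stands a single bicyclic molecule, `CO[C@@:11]12[CH:4]=[CH:7][C@@H:9]([O:6][C:2]1=O)[CH:1]=[C:10]2SC`. Its two bridgehead carbons are C11 and C9. C11 carries the methoxy group and C9 carries a hydrogen. Three bridges of two atoms each link these bridgeheads. One runs through C4 and C7, which share a double bond. A second runs through C10 and C1, which also share a double bond, and C10 carries the methylthio group. The third runs through C2 and O6: C2 is the carbonyl carbon of the ester group and is bonded to C11, while O6 is the ring oxygen of that group and is bonded to C9. The step is drawn as `CO[C@@:11]12[CH:4]=[CH:7][C@@H:9]([O:6][C:2]1=O)[CH:1]=[C:10]2SC>>CO[c:11]1[cH:4][cH:7][cH:9][cH:1][c:10]1SC.O=[C:2]=[O:6]`. The step drawn here, read from left to right, is a retro-Diels-Alder loss of carbon dioxide from the bicyclic adduct of a 2-pyrone and an alkyne.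

Read from the drawing, two bonds break, C11-C2 and C9-O6. The bridge of C2 and O6 leaves as carbon dioxide, and O6-C2 rises to a double bond. The atoms C11, C4, C7, C9, C1 and C10 end up in a benzene ring, with the methoxy group on C11 and the methylthio group on the neighbouring C10. Two matters remain open: the place of the transition state on the path, and the timing of the two breaking bonds. The level is B3LYP-D3(BJ)/def2-SVP in the gas phase and the energies are given in electronic energy, unless something else is named; a barrier is counted from the minimum at the reactant end of the path. By bond order is meant the Wiberg bond order in the IAO basis, by charge the IAO charge. The path runs in one stage.

The bonds to watch on the climb are C11-C2 and C9-O6, the pair that joins the leaving bridge to the bridgeheads. 24% into the stretch of the path in which the bonds change, the electronic energy at B3LYP-D3(BJ)/def2-SVP in the gas phase stands at 10.5 kcal/mol above the minimum at the reactant end of the path; C11-C2 is 1.70 Å long (bond order 0.71), C9-O6 is 1.81 Å long (0.57). Where does the transition state lie? The transition state comes at 32% of the stretch of the path in which the bonds change. The calculation assigns this saddle point an 11.4 kcal/mol barrier in electronic energy above the minimum at the reactant end of the path at B3LYP-D3(BJ)/def2-SVP in the gas phase. Beside it stands a 16.4 kcal/mol barrier in electronic energy above the minimum at the reactant end of the path at ωB97M-V/def2-TZVP//B3LYP-D3(BJ)/def2-SVP in the gas phase. How far have the breaking bonds come at that saddle point? The two breaking bonds have made 37% of their change in bond order at the transition state, on average: by that measure (under 40% early, over 60% late) it is early; where it lies on the way, in per cent of the stretch, is another measure. Which of the two has moved further there? At the transition state, C11-C2 is less advanced than C9-O6. And do the two bonds change together or one after the other? Along the path C9-O6 changes before C11-C2. At which point of the stretch does each reach its midpoint? C9-O6 is half changed at 34% of the stretch of the path in which the bonds change, and C11-C2 is half changed at 49% of that stretch.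

Past the saddle point the atoms to watch are again C11, C2, C9 and O6. 74% into the stretch of the path in which the bonds change, the electronic energy at B3LYP-D3(BJ)/def2-SVP in the gas phase stands at 11.0 kcal/mol below the minimum at the reactant end of the path; C11-C2 is 2.15 Å long (bond order 0.19), C9-O6 is 2.22 Å long (0.07). At 74% of that stretch the path is not yet at its end: the energy there lies 46.0 kcal/mol above the minimum at the product end of the path. The step as drawn shows a reaction energy in electronic energy between the minima at the two ends of the path at B3LYP-D3(BJ)/def2-SVP in the gas phase that comes to -57.0 kcal/mol.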